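Class, look at this step before anything else: `FC(F)(CO[C@]([NH+:5]1CCCC1)(c1n(c(SC(C)C)c(C#N)c1-c1ccc(Cl)cc1)C)[O-:7])F.c1cc[c:3](=[O:9])[nH:4]c1>>C(F)(F)(CO[C@]([N:5]1CCCC1)(c1n(C)c(SC(C)C)c(C#N)c1-c1ccc(Cl)cc1)[OH:7])F.c1ccc[n:4][c:3]1[OH:9]`. The forecaster's first thought was that the pyridone should work as a shuttle with two hands. It should give H4 from N4 to O7, and O9 should take H5 from N5. The step is a proton relay via 2-pyridone which converts a zwitterionic tetrahedral adduct into the neutral one.

Read the left side with me. In the substrate O7 bears the negative charge and N5 the positive one, and you find both on the same carbon. H5 sits on N5, H4 sits on N4, and O9 is the carbonyl oxygen on C3. Two bonds form, O7-H4 and H5-O9, and two break, N5-H5 and N4-H4.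

What would a forecaster make of those charges? The forecaster reasoned that charges separated on atoms bonded to the same carbon would be very unfavourable. It judged O7 to be a strong base and N5 to be a good acid. The forecaster reasoned that neutralising the charges would make the step strongly downhill, despite the cost of the other tautomer of the pyridone. A step like that should have an early saddle point with heavy atoms moving only slightly. And which bonds should you watch? The forecaster reasoned that O7 was the strongest driving force, so O7-H4 should be largely formed but stretched at the saddle point. It expected N5-H5 to be only modestly lengthened there, because the contact with O9 would stretch it beforehand.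

Now to the calculation. Both energies and geometries are those of a neural network potential named OrbMol v2. Counting starts at the minimum at the start of the path, with gas-phase free energy (low modes treated after Grimme, at 298 K and 1 atm), unless said otherwise; at the start of the path the molecules lie together as a single complex. For the step as a whole you have a reaction energy that comes to -2.1 kcal/mol from one end of the path to the other, with the products together as one complex. At this level, and counted that way, the step is less downhill than the forecaster expected. And how high is the saddle point? The calculation finds a barrier that comes to 1.4 kcal/mol. The blind guess of 3.0 kcal/mol for the barrier lies 1.6 kcal/mol over the calculated value. A single starting conformer stands behind the barrier.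

Turn to the bonds. Go to O7 and compare an O7-H4 distance of 0.99 Å at the product end of the path with O7-H4 of length 1.16 Å in the transition state. The guess of 1.20 Å for O7-H4 is 0.04 Å longer than the calculated value. What of the bond that H4 leaves? Here you compare an N4-H4 distance of 1.05 Å at the reactant end with an N4-H4 length of 1.33 Å in the transition state. How far has each bond of that proton changed? The bond orders are of Wiberg's kind, taken from GFN2-xTB. For H4 the saddle point shows an O7-H4 bond order of 0.49 at the saddle and an N4-H4 bond order of 0.38.

Now H5 and O9. Compare an H5-O9 distance of 1.00 Å at the product end with H5-O9 at 1.49 Å at the saddle, where you also find an H5-O9 bond order of 0.19. H5-O9 at the saddle, 1.49 Å, is longer than O7-H4, 1.16 Å. The pyridone's carbonyl shows an O9-C3 bond order of 1.37 at the saddle. That leaves the bond to N5, which shows an N5-H5 bond order of 0.69. Compare an N5-H5 distance of 1.04 Å at the reactant end of the path with N5-H5 of length 1.10 Å at the saddle point. The forecast of 1.12 Å for N5-H5 is 0.02 Å longer than the calculated value. The potential was trained to match ωB97M-V in def2-TZVPD. A fit to DFT on steps of this kind lowered the energy of the saddle point by three tenths of a kcal/mol.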